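Student: Which bonds change when these two molecules react, where does the transition state lie, and how high is it?

Tutor: Let us start at the reactant end of the path, where every bond still stands as drawn, and read the whole reaction from left to right: `c1ccc([NH2+:5][BH3-:3])cc1.C[CH:7]=[O:4]>>c1ccc([NH:5][BH2:3])cc1.C[CH2:7][OH:4]`. The first molecule on the left is `c1ccc([NH2+:5][BH3-:3])cc1`. Its nitrogen N5 carries a phenyl ring, the boron B3 and two hydrogens, one of them H5. B3 carries three hydrogens, one of them H3. As drawn, N5 has a formal positive charge and B3 a formal negative charge. The second molecule is `C[CH:7]=[O:4]`, in which C7 is joined to O4 by a double bond and also bears a methyl group and a hydrogen.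

On the right stands `[BH2:3][NH:5]c1ccccc1`, with N5 still bonded to B3, next to `C[CH2:7][OH:4]`, in which C7 carries the former H3 and O4 carries the former H5. Two bonds form, H5-O4 and H3-C7. Two bonds break, H5-N5 and B3-H3. C7-O4 drops to a single bond. So H5 passes from nitrogen to oxygen, and H3 passes from boron to carbon. As drawn, from left to right, this step is a transfer of two hydrogens from an amine borane to a carbonyl group.

Now we can walk along the path with these labels in hand. The level is B3LYP-D3(BJ)/def2-SVP in the gas phase and the energies are given in electronic energy, unless something else is named; a barrier is counted from the complex of the two partners. Charges are IAO charges and bond orders are Wiberg bond orders in the IAO basis.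

Watch the bonds to H5 and H3. 25% into the stretch of the path in which the bonds change, the electronic energy at B3LYP-D3(BJ)/def2-SVP in the gas phase stands at 9.0 kcal/mol above the complex of the two partners; H5-O4 is 1.54 Å long (bond order 0.16), H3-C7 is 1.67 Å long (0.19), H5-N5 is 1.06 Å long (0.73), B3-H3 is 1.26 Å long (0.76).

Where does the transition state lie? The transition state comes at 39% of the stretch of the path in which the bonds change.

How high is it? The climb comes out as an 11.1 kcal/mol barrier in electronic energy above the complex of the two partners at B3LYP-D3(BJ)/def2-SVP in the gas phase. Beside it stands a 15.1 kcal/mol barrier in electronic energy above the complex of the two partners at ωB97M-V/def2-TZVP//B3LYP-D3(BJ)/def2-SVP in the gas phase.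

How far have the bond changes come at the transition state? Judged by how far the bond changes have come at the transition state, 37% on average (under 40% early, over 60% late), the transition state is early; the per cent of the stretch says where it lies on the way, which is another measure.

And how do the two bonds to H5 compare there? At the transition state, H5-O4 and H5-N5 are about equally far along.

What about the two bonds to H3? B3-H3 and H3-C7 are about equally far along at the transition state.

The path runs in one stage.

Now return to the bonds to H5 and H3, on the far side of the transition state. 96% into the stretch of the path in which the bonds change, the electronic energy at B3LYP-D3(BJ)/def2-SVP in the gas phase stands at 11.3 kcal/mol below the complex of the two partners; H5-O4 is 0.97 Å long (bond order 0.81), H3-C7 is 1.11 Å long (0.89), H5-N5 is 1.91 Å long (0.07), B3-H3 is 2.03 Å long (0.05).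

At 96% of that stretch the path is not yet at its end: the energy there lies 6.1 kcal/mol above the minimum at the product end of the path. The calculation gives a reaction energy in electronic energy between the minima at the two ends of the path at B3LYP-D3(BJ)/def2-SVP in the gas phase that comes to -17.4 kcal/mol.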